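The forecaster thought of the one-carbon bridge on seeing `C[C:6]1=[C:4](c2ccccc2)[C@@H:3]2CC[C@H:7]1[C:1]2=[O:2]>>C[C:6]1=[CH:7]CC[CH:3]=[C:4]1c1ccccc1.[C-:1]#[O+:2]`. C1 carries O2 as a carbonyl group and is bonded to the two bridgehead carbons C3 and C7. A six-membered ring runs through C3, C4, C6 and C7 and two methylene groups, with a double bond between C4 and C6. C4 bears the phenyl group and C6 bears the methyl group. On the product side, C1 and O2 stand apart as carbon monoxide and the ring is a diene. C3-C1 and C7-C1 break, C3-C4 and C6-C7 rise to double bonds, C1-O2 rises to a triple bond, and C4-C6 drops to a single bond.

The step drawn here, read from left to right, is a cheletropic loss of carbon monoxide from a cyclic ketone to a diene.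

The forecaster judged the step strongly exergonic. Carbon monoxide would leave as a very stable small molecule, and the new diene would be conjugated with the phenyl group. With that driving force, the transition state should come early on the path. The forecaster expected both bridge bonds to be stretched beyond a normal single bond at that point. The forecaster expected the phenyl group on C4 to favour the forming double bond between C3 and C4. C3-C1 should therefore stretch more than C7-C1. The methyl group on C6 was thought to give C6-C7 a smaller boost. For the barrier, the forecaster assumed that a bridged ketone of this kind would shed carbon monoxide on gentle heating. Conjugation with the phenyl group should lower the cost further. The forecaster guessed its barrier from these two thoughts.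

Now the path itself. The path has a single stage, and the saddle point carries a single imaginary frequency of 494i cm-1. Of the stretching of the two breaking bonds in the imaginary mode, C3-C1 makes up 62%.

How far do the two bridge bonds stretch? In the calculation, the bridge bond on the phenyl side runs from a C3-C1 distance of 1.54 Å at the reactant end of the path to a C3-C1 distance of 2.04 Å at the transition state. The forecast of 2.18 Å for C3-C1 was 0.14 Å too long, which counts as a hit. The bridge bond on the methyl side runs from a C7-C1 distance of 1.54 Å at the reactant end of the path to a C7-C1 distance of 2.16 Å at the transition state. The forecast of 2.10 Å for C7-C1 was 0.06 Å too short, which counts as a hit. C3-C1 at the transition state, 2.04 Å, is shorter than C7-C1, 2.16 Å. The forecast that C3-C1 would stretch more than C7-C1 does not hold.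

How far have the electrons moved at this point? By bond order is meant the Wiberg bond order in the IAO basis, by charge the IAO charge, at B3LYP-D3(BJ)/def2-SVP. The two bridge bonds retain a bond order of 0.42 for C3-C1 at the transition state and a bond order of 0.36 for C7-C1. Within the ring, the saddle point has a bond order of 1.33 for C3-C4, a bond order of 1.39 for C6-C7 and a bond order of 1.33 for C4-C6. The departing carbonyl group has a bond order of 2.21 for C1-O2. C3-C1 stands at 54% of its change in bond order, and C7-C1 stands at 60% of its change in bond order. The two breaking bonds have made 57% of their change in bond order on average. The blind forecast that the transition state would be early does not hold: this is a central transition state.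

What do the three atoms of the breaking bonds carry? The bridge carbon goes from a charge of 0.40 e on C1 at the reactant end of the path to a charge of 0.18 e on C1 at the transition state. The bridgehead on the phenyl side goes from a charge of -0.16 e on C3 at the reactant end of the path to a charge of -0.11 e on C3 at the transition state. The bridgehead on the methyl side goes from a charge of -0.17 e on C7 at the reactant end of the path to a charge of -0.12 e on C7 at the transition state.

Now the energies. Unless something else is named, an energy here is a free energy (harmonic, 1 atm) at ωB97M-V/def2-TZVP on geometries from B3LYP-D3(BJ)/def2-SVP in the gas phase, and a barrier is counted from the reactant at its lowest located minimum. Across the whole step, the calculation gives a -4.8 kcal/mol reaction energy in free energy (harmonic, 1 atm) between the separate, relaxed molecules of the two sides at ωB97M-V/def2-TZVP//B3LYP-D3(BJ)/def2-SVP in the gas phase. Reaching the saddle point takes a barrier of 36.2 kcal/mol in free energy (harmonic, 1 atm) above the reactant at its lowest located minimum at ωB97M-V/def2-TZVP//B3LYP-D3(BJ)/def2-SVP in the gas phase. The blind forecast of 27.0 kcal/mol for the barrier in free energy (harmonic, 1 atm) above the reactant at its lowest located minimum at ωB97M-V/def2-TZVP//B3LYP-D3(BJ)/def2-SVP in the gas phase was 9.2 kcal/mol too low.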